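Look at the reaction as drawn: `C[S:6]C(F)(F)F.N#Cc1cccc([C:8](=[O:2])[O:3][OH:9])c1>>C[S@:6](C(F)(F)F)=[O:9].N#Cc1cccc([C:8]([OH:2])=[O:3])c1`. Which bonds have to be made? S6-O9 forms, and H9-O2 forms. Which have to be broken? O9-H9 breaks, and O9-O3 breaks. Two other bonds, both at C8, change as drawn: O3-C8 rises to a double bond, and C8-O2 drops to a single bond.

Now take the reactants one at a time. On the left stands the sulfide `C[S:6]C(F)(F)F`, where S6 carries a methyl group and a trifluoromethyl group. S6 has no bond to any oxygen on this side of the arrow. Beside it stands the peroxy acid `N#Cc1cccc([C:8](=[O:2])[O:3][OH:9])c1`, where a benzene ring carries a cyano group and, meta to it, the peroxy acid group. Walk along that group outward from the ring: you meet C8, double-bonded to O2 and single-bonded to O3, then O3, then O9, then H9.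

Where does O9 end up? On sulfur: the sulfoxide `C[S@@:6](=[O:9])C(F)(F)F` has S6 double-bonded to O9, next to the same methyl and trifluoromethyl groups, and it is drawn with a defined configuration at S6. Count the bonds at O9: on the left you find two, to O3 and H9, and on the right you find the one double bond to S6. And H9? It leaves O9 and ends up on O2.

What remains of the peroxy acid is the carboxylic acid `N#Cc1cccc([C:8](=[O:3])[OH:2])c1`. Look closely at it, for its two oxygens have traded roles: O2, the carbonyl oxygen of the reactant, now bears H9, and O3, the oxygen that linked C8 to O9, is now the carbonyl oxygen. C8 keeps its bond to the ring and keeps both oxygens on either side of the arrow. The ring and its cyano group stay as drawn. All six changes belong to the same step, with one saddle point between reactants and products.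

How high is that saddle point? Each number in a solvent rests on single points at the gas-phase geometries, in electronic energy at B3LYP-D3(BJ)/def2-SVP, and is set against the gas phase; the barrier is counted from the complex of the two partners; up to 0.5 kcal/mol counts as about the same. The calculation gives this step a barrier of 17.8 kcal/mol in the gas phase. The conductor-like model lowers the barrier by 4.4 kcal/mol in acetonitrile and lowers it by 2.3 kcal/mol in toluene. SMD lowers the barrier by 2.4 kcal/mol in acetonitrile and lowers it by 1.2 kcal/mol in toluene. The two continuum models part most for acetonitrile: SMD gives a barrier 2.0 kcal/mol higher than the conductor-like model. Charges are IAO charges. The named atoms are, as drawn, S6 of the sulfide and C8, O2, O3, O9 and H9 of the peroxy acid group, and at them S6-O9 and H9-O2 form, O9-H9 and O9-O3 break, O3-C8 rises to a double bond and C8-O2 drops to a single bond. The named atoms bear 0.73 e more charge, whatever its sign, at the transition state than at the reactant end of the path. Take 100 steps computed alike whose named atoms bear over 0.10 e more charge, signs aside, at the transition state: acetonitrile in the conductor-like model lowers the barrier in 62 of them, leaves it about the same in 21 and raises it in 17; this step is among the 62 with the lower barrier; in SMD acetonitrile lowers this step's barrier.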